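In the reaction as drawn, `CCC(=O)[C@:8]1(CC)[CH2:2][C:9](=O)[O:3]1>>CCC(=O)[C:8](CC)=[CH2:2].O=[C:9]=[O:3]`, an ethyl group and a propanoyl group sit on C8, C2 is a methylene carbon, and C9 is a carbonyl carbon. As drawn, from left to right, this step is a loss of carbon dioxide from a beta-lactone ([2+2] cycloreversion to an alkene). The reactant, `CCC(=O)[C@:8]1(CC)[CH2:2][C:9](=O)[O:3]1`, is a lactone with a four-membered ring. Within that ring, C8 is bonded to C2 and to O3, and C9 links C2 to O3 and carries an exocyclic carbonyl oxygen. The propanoyl group stands outside the ring, joined to C8 through its carbonyl carbon. C8 is drawn as a stereocentre in the reactant and as an alkene carbon in the organic product. That product, `[CH2:2]=[C:8](CC)C(=O)CC`, is a ketone: its carbonyl carbon is bonded to C8 and to an ethyl group, and C8 carries the other ethyl group and a double bond to the terminal methylene carbon C2. The second product, `O=[C:9]=[O:3]`, is carbon dioxide, in which C9 is bonded to O3 and to its carbonyl oxygen and to no carbon. Two bonds break: C2-C9 and C8-O3. The product side holds no bond between atoms that were unbonded in the reactant. C2-C8 rises to a double bond, and O3-C9 rises to a double bond. By reaction energy is meant the difference between the separate, relaxed molecules of the two sides; one set of geometries, optimised at B3LYP-D3(BJ)/def2-SVP, serves both levels; all energies are electronic energies in the gas phase. This step's reaction energy reads -8.9 kcal/mol at B3LYP-D3(BJ)/def2-SVP and -7.5 kcal/mol at ωB97M-V/def2-TZVP; that is a shift of +1.4 kcal/mol. For this class (172 counted steps), the shift has a median of +1.2 kcal/mol, eight of ten from +0.3 kcal/mol to +1.7 kcal/mol; this step, one of those counted, lies inside that span. For a further step in this class, the class's rule gives that step's reaction energy at ωB97M-V/def2-TZVP as the one at B3LYP-D3(BJ)/def2-SVP plus 1.2 kcal/mol, with a margin of 0.9 kcal/mol, that span's farthest reach from its median; it is the shift's spread that the margin measures: how near either level comes to the true value is another matter. On this step: -8.9 kcal/mol plus 1.2 kcal/mol gives -7.7 kcal/mol, where ωB97M-V/def2-TZVP gives -7.5 kcal/mol; the two values lie 0.2 kcal/mol apart, inside the margin.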